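What could the forecaster see, and what was hidden from it? It saw the drawn structures and the bonds that change: `o1c2c(c[c:1](cc2nc1N1CCN(CC1)C)[Cl:3])C.c1cc[c:8]([O-:9])cc1>>CN1CCN(c2oc3c(n2)c[c:1](cc3C)[O:9][c:8]2ccccc2)CC1.[Cl-:3]`. Every number of the calculation stayed hidden. What can be read from the drawing? In the substrate `c1(nc2c(c(C)c[c:1]([Cl:3])c2)o1)N1CCN(CC1)C`, C1 bears Cl3, and in the phenoxide `c1cccc[c:8]1[O-:9]`, O9 bears the negative charge and is bonded to C8. In the product, O9 bridges C1 and C8, and Cl3 stands alone as chloride. What happens here is an attack by an anion at a halogen-bearing aromatic carbon. C1-O9 forms and C1-Cl3 breaks.

What would have to be known to place a barrier? The forecaster reasoned that the carbocyclic ring offered no strong acceptor to hold the negative charge. The forecaster judged the fused heterocycle with its amino group to be a poor sink for charge. It thought phenoxide a delocalized and rather weak nucleophile. It reasoned that the attraction between the two partners would have to be given up. The forecaster assumed that chloride would leave in the gas phase with nothing to stabilise it. It concluded that these points would all push the barrier up.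

And the two bonds at the transition state? The forecaster reasoned that such a ring would need much bond breaking before charge could be relieved. C1-Cl3 should then be clearly stretched. O9 should stand well inside bonding range of C1, yet that contact was expected to stay much longer than a finished aryl ether bond.

Now the calculation. A neural network potential named OrbMol v2 yielded both energies and geometries. Values are gas-phase electronic energy, counted from the partners' complex.

How high is the climb? The calculation arrives at a barrier that comes to 38.3 kcal/mol. The blind forecast of 32.0 kcal/mol for the barrier was 6.3 kcal/mol too low. The step as a whole shows a -11.2 kcal/mol reaction energy between the minima at either end, with the products still together as one complex. A single arrangement and conformer of the partners was followed, and a lower one may exist.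

What do the two bonds look like at the transition state? Bond orders (Wiberg) and charges come from GFN2-xTB. Take the incoming oxygen. The product has a C1-O9 distance of 1.38 Å in the path's last minimum. The saddle point has a C1-O9 bond order of 0.67 in the transition structure and C1-O9 at 1.62 Å in the transition structure. The forecast of 1.78 Å for C1-O9 proved 0.16 Å too long.

And the departing chlorine? The reactant has C1-Cl3 measuring 1.75 Å at the start of the path. The saddle point shows a C1-Cl3 bond order of 0.75 at the transition state and C1-Cl3 at 1.90 Å in the transition state. The guess of 2.12 Å for C1-Cl3 lay 0.22 Å too long. The potential stands in for ωB97M-V/def2-TZVPD. To match DFT on similar steps, the energy of the saddle point was lowered by three tenths of a kcal/mol.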